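In `CC[C:6](=[O:8])/[CH:5]=[C:2](/C)[O:9][C:4](=O)c1cccc(Cl)c1>>CC/[C:6]([O:8][C:4](=O)c1cccc(Cl)c1)=[CH:5]/[C:2](C)=[O:9]` one bond has to be made, O8-C4, and one has to be broken, O9-C4. The atom that changes partners is C4, the carbonyl carbon of the benzoyl group whose aryl ring carries a chlorine in the meta position. In the reactant C4 is bonded to O9, and O9 is bonded to C2, an alkene carbon that also carries a methyl group. C2 is joined by a double bond to C5, the alkene carbon with one hydrogen, and C5 is joined by a single bond to C6. C6 is a ketone carbon: it carries an ethyl group and the doubly bonded oxygen O8. Read along the chain, O9, C2, C5, C6 and O8 form a five-atom path with an oxygen at each end, one of them an ester oxygen and the other a ketone oxygen. The benzoyl group passes from one end of this path to the other, and C4 keeps its own carbonyl oxygen and its aryl group. The rest of the change lies along the chain: C6-C5 rises to a double bond, C2-O9 rises to a double bond, O8-C6 drops to a single bond and C5-C2 drops to a single bond. The product is again an enol ester, now with O8 as the ester oxygen on C6 and O9 as the ketone oxygen on C2. The two structures are isomers of one skeleton, and they differ in the group next to the ester oxygen: a methyl group on C2 in the reactant, an ethyl group on C6 in the product. One saddle point links these two minima, and the question is how high it stands.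

Energies are electronic, at B3LYP-D3(BJ)/def2-SVP; the barrier is counted from the minimum at the reactant end of the path; each number in a solvent rests on single points at the gas-phase geometries and is set against the gas phase; 0.5 kcal/mol or less counts as about the same. The calculation finds a barrier of 15.0 kcal/mol in the gas phase for this passage of C4 from O9 to O8. In acetonitrile the conductor-like model raises the barrier by 0.1 kcal/mol and SMD lowers it by 0.2 kcal/mol: both count as about the same as in the gas phase. In toluene the conductor-like model raises the barrier by 0.1 kcal/mol and SMD lowers it by 0.1 kcal/mol: both count as about the same as in the gas phase. Acetonitrile and toluene leave the barrier about where the other does, 0.0 kcal/mol apart, both in the conductor-like model. Charges are IAO charges. The labelled atoms are the acyl carbon C4, the oxygens O8 and O9, and the chain carbons C2, C5 and C6; at them O8-C4 forms, O9-C4 breaks, C6-C5 and C2-O9 rise to double bonds, and O8-C6 and C5-C2 drop to single bonds. The labelled atoms bear about as much charge, whatever its sign, at the transition state as at the reactant end of the path. In every 100 steps computed alike whose labelled atoms bear about as much charge, signs aside, at the transition state, acetonitrile in the conductor-like model lowers the barrier in 46, raises it in 18 and leaves it about the same in 36: this step belongs to the 36 with about the same barrier; in SMD acetonitrile leaves this step's barrier about the same.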